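Start from what is drawn, and ask of it only what it can answer. Both reactions share `CC(C)/[CH:1]=[S+:7]/[O-:4]`: C1 carries an isopropyl group and is double-bonded to S7, S7 bears a formal positive charge, and O4, bonded to S7, bears a formal negative charge. The second partner is `O=[N+]([O-])c1ccc([C:6]#[CH:5])cc1` in the 4-nitrophenyl member and `CC(C)(C)[C:6]#[CH:5]` in the tert-butyl member. In both alkynes C5 carries a hydrogen, and the varied group stands on C6. C6 is therefore an atom that gains a bond: C1-C6 forms and O4-C5 forms, C1-S7 drops to a single bond, and the triple bond between C5 and C6 becomes a double bond. The product is a ring of five atoms: C1, S7, O4, C5 and C6.

The drawings leave several things open. What does exchanging the group on C6 do to the barrier? Does it touch C1-C6 alone, or also O4-C5 at the neighbouring alkyne carbon? Where does each reaction end?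

An energy needs a convention. The level is ωB97M-V/def2-TZVP//B3LYP-D3(BJ)/def2-SVP in the gas phase and the energies are given in electronic energy, unless something else is named; a barrier is counted from the separated molecules. For the barrier of this step, going from the tert-butyl member to the 4-nitrophenyl member lowers the barrier in electronic energy above the separated molecules at ωB97M-V/def2-TZVP//B3LYP-D3(BJ)/def2-SVP in the gas phase by 5.7 kcal/mol, from 25.9 kcal/mol to 20.2 kcal/mol.

What has to be inspected next is each transition state, bond by bond. The group stands on C6, and C1-C6 is the bond made at that atom. How long is it in each member? C1-C6 at the transition state of the tert-butyl member, 2.39 Å, is shorter than that bond at the transition state of the 4-nitrophenyl member, 2.46 Å. And the bond made at C5? O4-C5 at the transition state of the 4-nitrophenyl member, 1.89 Å, is shorter than that bond at the transition state of the tert-butyl member, 2.02 Å.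

Distances leave open how far the bonds have changed, and that question needs a definition. Bond orders are Wiberg bond orders in the IAO basis, at B3LYP-D3(BJ)/def2-SVP. How far have the two forming bonds come? The mean share of their change in bond order that the two forming bonds have made at the transition state of the tert-butyl member, 32%, and that at the transition state of the 4-nitrophenyl member, 31%, are about the same. And the position on the path? The transition state is early in both members. How evenly is the change shared between the two bonds? The synchronicity at the transition state of the tert-butyl member, 0.99, is larger than that at the transition state of the 4-nitrophenyl member, 0.77. For the tert-butyl member the question can be put bond by bond: at the transition state of the tert-butyl member, O4-C5 and C1-C6 are about equally far along.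

Where does each reaction end, once the ring is closed? The reaction energy in electronic energy between the separate, relaxed molecules of the two sides at ωB97M-V/def2-TZVP//B3LYP-D3(BJ)/def2-SVP in the gas phase for the 4-nitrophenyl member, -53.2 kcal/mol, is lower than that for the tert-butyl member, -49.6 kcal/mol.

Which of the two forming distances at the transition state goes with the barrier in this pair?

In this pair the lower barrier in electronic energy above the separated molecules at ωB97M-V/def2-TZVP//B3LYP-D3(BJ)/def2-SVP in the gas phase goes with the shorter O4-C5 distance at the transition state.

One further comparison belongs beside the opening one: the barrier in electronic energy above the separated molecules at B3LYP-D3(BJ)/def2-SVP in the gas phase for the tert-butyl member, 14.9 kcal/mol, is higher than that for the 4-nitrophenyl member, 7.9 kcal/mol.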